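What has to happen to the bonds in `N[C:5](N)=[CH:1]N[CH2:3][C:7](=O)O>>N[C:5](N)([C:7](=O)O)[C@H:1]1N[CH2:3]1`, and what does the calculation give for the barrier of this step?

Two bonds have to be made in this step, C3-C1 and C7-C5, and one has to be broken, C3-C7. By its class are meant the steps of two public data sets, computed anew, that share its pattern of bonds formed, broken and changed in order between the same elements.

Let us take the reactant slowly. It is an open chain with no ring anywhere. At one end stands C5, which carries two amino groups and is joined by a double bond to C1. C1 carries one hydrogen and a nitrogen. That nitrogen carries one hydrogen of its own and links C1 to the methylene carbon C3. C3 in turn bears C7, the carbon of a carboxylic acid group, which closes the chain.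

Now read the changes against that chain. C3-C7 breaks, and the carboxylic acid group is lost from C3. C7-C5 forms, a new bond that places this same group on C5, the carbon with the two amino groups. C3-C1 forms as well, a new bond between the two carbons that the nitrogen links in the reactant. C5-C1 drops to a single bond. Every hydrogen stays on the atom that holds it in the drawing of the reactant. At the saddle point the reacting atoms C1, C3, C5 and C7 form a ring of four atoms.

What is new in the product is a three-membered ring of C1, C3 and the nitrogen, and a C5 that bears two amino groups, the carboxylic acid group and C1. As drawn, C1 is its one stereocentre.

Gas phase, electronic energies, barriers from the minimum at the reactant end of the path; the geometries come from B3LYP-D3(BJ)/def2-SVP. This step's barrier reads 92.6 kcal/mol at M06-2X/def2-TZVP and 92.1 kcal/mol at ωB97M-V/def2-TZVP, a move by -0.5 kcal/mol. In its class, 256 steps computed alike, the same change comes to +0.8 kcal/mol in the median and to between -0.4 kcal/mol and +2.1 kcal/mol in eight of ten: this step lies under the lower end of that span. A next step of this class computed alike: its barrier at M06-2X/def2-TZVP plus the class's median, give or take 1.3 kcal/mol, is what to expect at ωB97M-V/def2-TZVP: it held in eight of ten or more of these steps. For this step the sum is 93.4 kcal/mol and the barrier at ωB97M-V/def2-TZVP 92.1 kcal/mol: 1.3 kcal/mol apart, within the allowance; the allowance is the longer of the span's two sides, so a step beyond the span's nearer end can still lie within the allowance; with nothing added the two barriers lie 0.5 kcal/mol apart; this step is itself among the 256 steps counted.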